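Two cyclopentenes stand side by side, `FC(F)[C:5]1=[CH:3]CCC1` and `O=C(C(F)(F)F)[C:5]1=[CH:3]CCC1`, each with a double bond C3-C5, a hydrogen on C3 and a substituent on C5. The partner in both is `CC[N+:7](=[CH2:8])[O-:2]`, with the oxygen O2 and the methylene end C8 both on nitrogen N7, which also carries an ethyl group. As drawn, `CC[N+:7](=[CH2:8])[O-:2].FC(F)[C:5]1=[CH:3]CCC1>>CC[N:7]1[CH2:8][C@H:3]2CCC[C@@:5]2(C(F)F)[O:2]1` joins C8 to C3 and O2 to C5, and the trifluoroacetyl member pairs the same atoms. Two bonds form, C8-C3 and O2-C5, and a five-membered ring closes across the old double bond.

The one change is the group on C5: difluoromethyl in one member, trifluoroacetyl in the other. That group sits directly on a carbon that receives a new bond, one atom away from C3, which receives the other. The trifluoroacetyl group puts a carbonyl right on C5, while the difluoromethyl group puts a saturated carbon with two fluorines there.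

The forecaster reasoned that this carbonyl would spread the charge building up on the alkene carbons and pull the acceptor orbital down. It thought the difluoromethyl group could withdraw only inductively, with no pi system to accept density. The forecaster expected the trifluoroacetyl member to have the lower barrier and guessed a figure for the gap.

The setting, unless another is named: electronic energy, ωB97M-V/def2-TZVP//B3LYP-D3(BJ)/def2-SVP, the gas phase, with a barrier measured from the separated molecules. The blind forecast that the trifluoroacetyl member would have the lower barrier holds: the barrier in electronic energy above the separated molecules at ωB97M-V/def2-TZVP//B3LYP-D3(BJ)/def2-SVP in the gas phase for the difluoromethyl member, 9.9 kcal/mol, is higher than that for the trifluoroacetyl member, 5.3 kcal/mol. As for the size of the gap, the blind forecast of 3.0 kcal/mol for the gap by which the trifluoroacetyl member would lie below the other, both barriers taken in electronic energy above the separated molecules at ωB97M-V/def2-TZVP//B3LYP-D3(BJ)/def2-SVP in the gas phase, came out 1.6 kcal/mol too small, which counts as a hit. In the calculation, the barrier in electronic energy above the separated molecules at ωB97M-V/def2-TZVP//B3LYP-D3(BJ)/def2-SVP in the gas phase of the trifluoroacetyl member lies 4.6 kcal/mol below that of the difluoromethyl member.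

Now the transition states, where the reacting atoms form a ring of five atoms in each member. By bond order is meant the Wiberg bond order in the IAO basis, at B3LYP-D3(BJ)/def2-SVP. The group stands on C5. The bond to ask about next is O2-C5. Here O2-C5 at the transition state of the difluoromethyl member, 2.15 Å, is shorter than that bond at the transition state of the trifluoroacetyl member, 2.37 Å, and the share of its change in bond order that O2-C5 has made at the transition state of the trifluoroacetyl member, 20%, is smaller than that at the transition state of the difluoromethyl member, 31%. The bond at the other end of the ring is C8-C3. For that bond, C8-C3 at the transition state of the trifluoroacetyl member, 2.02 Å, is shorter than that bond at the transition state of the difluoromethyl member, 2.17 Å, and the share of its change in bond order that C8-C3 has made at the transition state of the difluoromethyl member, 40%, is smaller than that at the transition state of the trifluoroacetyl member, 48%. Inside the trifluoroacetyl member, at the transition state of the trifluoroacetyl member, C8-C3 is further along than O2-C5. Along the path as a whole, the transition state is early in both members.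

The step ends at the products `CCN1C[C@H]2CCC[C@@]2(C(F)F)O1` and `CCN1C[C@@H]2CCC[C@]2(C(=O)C(F)(F)F)O1`. With both rings closed, the reaction energy in electronic energy between the separate, relaxed molecules of the two sides at ωB97M-V/def2-TZVP//B3LYP-D3(BJ)/def2-SVP in the gas phase for the trifluoroacetyl member, -33.5 kcal/mol, is higher than that for the difluoromethyl member, -39.0 kcal/mol.

How does the barrier go with the O2-C5 distance at the transition state?

In this pair the lower barrier in electronic energy above the separated molecules at ωB97M-V/def2-TZVP//B3LYP-D3(BJ)/def2-SVP in the gas phase goes with the longer O2-C5 distance at the transition state.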